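Two molecules meet here, and what can be read from them as drawn already defines the problem. In `O=C1CC[N+:5](=[CH2:6])[N-:1]1` the methylene carbon C6 is joined by a double bond to the ring nitrogen N5, which carries a formal positive charge. Next to N5 stands N1, with a formal negative charge, and N1 is bonded to the carbonyl carbon of the five-membered ring. In `COC(=O)CC[C:4]#[CH:3]` the two carbons of the triple bond are set apart by what they carry: C3 bears a hydrogen, whereas C4 bears a chain of two methylene groups that ends in the methyl ester group.

Each molecule offers two reacting ends, and these can pair in two ways. The path named substituted carbon at nitrogen, drawn as `O=C1CC[N+:5](=[CH2:6])[N-:1]1.COC(=O)CC[C:4]#[CH:3]>>COC(=O)CC[C:4]1=[CH:3][CH2:6][N:5]2CCC(=O)[N:1]21`, forms C6-C3 and N1-C4 and leads to `COC(=O)CCC1=CCN2CCC(=O)N12`. The path named substituted carbon at carbon, drawn as `O=C1CC[N+:5](=[CH2:6])[N-:1]1.COC(=O)CC[C:4]#[CH:3]>>COC(=O)CC[C:4]1=[CH:3][N:1]2C(=O)CC[N:5]2[CH2:6]1`, forms C6-C4 and N1-C3 and leads to `COC(=O)CC[C:4]1=[CH:3][N:1]2C(=O)CC[N:5]2[CH2:6]1`. On both paths C6-N5 drops to a single bond and C3-C4 drops from a triple to a double bond. The two products differ in which alkyne carbon sits on N1 and which sits on C6.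

From the structures alone, a blind forecast was made for this fork. The forecaster reasoned that the ester group would be too remote from C4 to conjugate with the triple bond. It reasoned that the alkyl chain should polarize the alkyne and leave C3 as the more nucleophilic carbon. The forecaster pictured the attack of the alkyne on the electrophilic carbon C6 as the main bonding event. Matching C3 with C6 would leave C4 bonded to N1. The forecaster argued that C4 approaching C6 would force the chain against the five-membered ring. It reasoned that the acyl nitrogen N1 would be a flatter partner for C4. The forecaster expected that the substituted carbon at nitrogen path would have the lower barrier. The forecaster judged that the preference would be clear but moderate because the alkyne should be only weakly polarized.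

The level is ωB97M-V/def2-TZVP//B3LYP-D3(BJ)/def2-SVP in the gas phase, the energies are given in electronic energy and a barrier is counted from the separated molecules, unless something else is named. On the identity of the path, the blind forecast that the substituted carbon at nitrogen path would have the lower barrier holds: the barrier in electronic energy above the separated molecules at ωB97M-V/def2-TZVP//B3LYP-D3(BJ)/def2-SVP in the gas phase on the substituted carbon at carbon path, 9.7 kcal/mol, is higher than that on the substituted carbon at nitrogen path, 5.5 kcal/mol. The blind forecast of 2.5 kcal/mol for the gap by which the substituted carbon at nitrogen path would lie below the other, both barriers taken in electronic energy above the separated molecules at ωB97M-V/def2-TZVP//B3LYP-D3(BJ)/def2-SVP in the gas phase, came out 1.7 kcal/mol too small, which counts as a hit.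

The two saddle points can now be examined in turn. By bond order is meant the Wiberg bond order in the IAO basis, at B3LYP-D3(BJ)/def2-SVP. Where C4 goes to N1, the optimised structure shows C6-C3 at 2.13 Å and N1-C4 at 2.40 Å at the transition state of the substituted carbon at nitrogen path. In terms of bond order, C6-C3 has covered 36% of the way to its product bond order, and N1-C4 has covered 20% of the way to its product bond order. Where C4 goes to C6, the optimised structure shows C6-C4 at 2.23 Å and N1-C3 at 2.19 Å at the transition state of the substituted carbon at carbon path. Here too the bond orders can be followed: C6-C4 has covered 32% of the way to its product bond order, and N1-C3 has covered 27% of the way to its product bond order. On the position of these saddle points along the reaction coordinate, the transition state is early in both paths.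

Setting the two paths side by side, the barrier in electronic energy above the separated molecules at ωB97M-V/def2-TZVP//B3LYP-D3(BJ)/def2-SVP in the gas phase of the substituted carbon at carbon path lies 4.2 kcal/mol above that of the substituted carbon at nitrogen path. Of the two routes examined, the substituted carbon at nitrogen path is favoured over the substituted carbon at carbon path, of the paths computed. The two products can be compared as well: the reaction energy in electronic energy between the separate, relaxed molecules of the two sides at ωB97M-V/def2-TZVP//B3LYP-D3(BJ)/def2-SVP in the gas phase on the substituted carbon at carbon path, -59.5 kcal/mol, is higher than that on the substituted carbon at nitrogen path, -60.8 kcal/mol. A final comparison concerns the method used for the geometries: the barrier in electronic energy above the separated molecules at B3LYP-D3(BJ)/def2-SVP in the gas phase on the substituted carbon at nitrogen path, -1.6 kcal/mol, is lower than that on the substituted carbon at carbon path, 4.2 kcal/mol.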